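Student: How do I reason through this step from the drawing alone, `Cc1cc(O[Si](C)(C)C)c[n:2][c:5]1[N:4]=[N+:3]=[N-:9]>>Cc1cc(O[Si](C)(C)C)c[n:2]2[c:5]1[n:4][n:3][n:9]2`?

Tutor: Start with the bonds that have to be made and broken. N2-N9 forms: the ring nitrogen N2 joins N9, the terminal atom of the nitrogen chain on C5. That is the one new bond as drawn, and none is drawn as breaking. The chain runs from C5 through N4 and N3 to N9, and N2 is bonded to C5, so a ring closes. The product carries a five-membered ring fused to the original six-membered ring.

As drawn, from left to right, this step is an azide-tetrazole ring closure.

Now look at the neighbours. A methyl group sits on the ring carbon beside C5, and a trimethylsilyloxy group sits on the ring carbon once removed from N2. Neither stands on a reacting atom. In the drawing, N3 bears a formal plus charge and N9 a formal minus charge.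

Several things are open. How close are N2 and N9 at the top of the path? How far has the new bond come there? What do C5-N4 and N3-N9 look like at that point? Which end of the new bond gives up charge? How high is the barrier, and where does the step end?

Take the distance. In the calculation the two atoms stand at an N2-N9 distance of 1.98 Å at the transition state, and the bond settles at an N2-N9 distance of 1.35 Å at the product end of the path.

To judge progress we need a scale: charges are IAO charges and bond orders are Wiberg bond orders in the IAO basis, at B3LYP-D3(BJ)/def2-SVP. The optimised structure has a bond order of 0.45 for N2-N9 at the transition state, beside a bond order of 1.15 for C5-N4 and a bond order of 2.07 for N3-N9. N2-N9 has made 36% of its change in bond order. The transition state is early. The path has a single stage.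

What about the charge on the two ends of the new bond? The path opens with N2 with a charge of -0.30 e at the reactant end of the path and N9 with a charge of -0.15 e. Then come N2 with a charge of -0.17 e at the transition state and N9 with a charge of -0.09 e.

Now for the energy. Energies are given in electronic energy at ωB97M-V/def2-TZVP//B3LYP-D3(BJ)/def2-SVP in the gas phase and a barrier is counted from the reactant at its lowest located minimum, unless something else is named. To close the ring, the molecule has to pass a 19.8 kcal/mol barrier at ωB97M-V/def2-TZVP//B3LYP-D3(BJ)/def2-SVP in the gas phase, in electronic energy, above the reactant at its lowest located minimum. And where does it end up? The step closes with a -5.9 kcal/mol reaction energy at ωB97M-V/def2-TZVP//B3LYP-D3(BJ)/def2-SVP in the gas phase, in electronic energy, between the reactant and the product, each at its lowest located minimum.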